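A: Start with the bonds. In `C[CH:7]([O:2]C[CH:8]=[CH2:6])[NH2:3]` the bond H3-N3 breaks and O2-C7 breaks. C6-H3 forms and C8-O2 forms.

B: Then H3 ends on the terminal alkene carbon C6, and O2 closes onto C8. What happens to the pi bonding?

A: C8-C6 drops to a single bond, and C7-N3 rises to a double bond. The molecule comes apart into the imine `[H]/N=C\C` and the epoxide `CC1CO1`, whose ring has three atoms.

B: And the shape at the top of the path?

A: At the saddle point the reacting atoms form a ring of six atoms: H3, N3, C7, O2, C8 and C6.

B: Fine. All of that is read from the drawing. How high is the barrier, and how much does the number move when the level changes?

A: The convention comes before any energy: the level is B3LYP-D3(BJ)/def2-SVP in the gas phase and the energies are given in electronic energy, unless something else is named; a barrier is counted from the minimum at the reactant end of the path. The saddle point and the minima on both sides were optimised at that level, and every other level is a single point on those structures.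

B: Begin with the geometry's own level, then.

A: There the climb comes out as a 63.7 kcal/mol barrier in electronic energy above the minimum at the reactant end of the path at B3LYP-D3(BJ)/def2-SVP in the gas phase.

B: What remains when the dispersion term is left out?

A: The calculation finds a 64.2 kcal/mol barrier in electronic energy above the minimum at the reactant end of the path at B3LYP/def2-SVP//B3LYP-D3(BJ)/def2-SVP in the gas phase.

B: Next the two levels with the triple-zeta basis set.

A: One of them yields a 73.8 kcal/mol barrier in electronic energy above the minimum at the reactant end of the path at M06-2X/def2-TZVP//B3LYP-D3(BJ)/def2-SVP in the gas phase. The other yields a 71.1 kcal/mol barrier in electronic energy above the minimum at the reactant end of the path at ωB97M-V/def2-TZVP//B3LYP-D3(BJ)/def2-SVP in the gas phase.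

B: Where do the products lie relative to the reactant? Take the levels in the same order.

A: For the geometry's own level the answer is a reaction energy of 22.0 kcal/mol in electronic energy between the minima at the two ends of the path at B3LYP-D3(BJ)/def2-SVP in the gas phase. With the dispersion term removed it is a reaction energy of 20.2 kcal/mol in electronic energy between the minima at the two ends of the path at B3LYP/def2-SVP//B3LYP-D3(BJ)/def2-SVP in the gas phase.

B: And the remaining two?

A: These single points give a reaction energy of 20.8 kcal/mol in electronic energy between the minima at the two ends of the path at M06-2X/def2-TZVP//B3LYP-D3(BJ)/def2-SVP in the gas phase and a reaction energy of 20.7 kcal/mol in electronic energy between the minima at the two ends of the path at ωB97M-V/def2-TZVP//B3LYP-D3(BJ)/def2-SVP in the gas phase.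

B: Back to the barrier. What is the share of the dispersion term?

A: At B3LYP-D3(BJ)/def2-SVP, in electronic energy, the D3(BJ) dispersion term moves the barrier, counted from the minimum at the reactant end of the path, by 0.5 kcal/mol, which counts as about the same.

B: Then the shifts against the geometry's own level, again in order.

A: Set against B3LYP-D3(BJ)/def2-SVP, M06-2X/def2-TZVP//B3LYP-D3(BJ)/def2-SVP raises the barrier, counted from the minimum at the reactant end of the path, by 10.1 kcal/mol, both in electronic energy in the gas phase.

B: Which leaves one level.

A: Set against B3LYP-D3(BJ)/def2-SVP, ωB97M-V/def2-TZVP//B3LYP-D3(BJ)/def2-SVP raises the barrier, counted from the minimum at the reactant end of the path, by 7.4 kcal/mol, both in electronic energy in the gas phase.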